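The question is what barrier this step has at each level of theory, and how far those levels differ for this one saddle point.

The reaction as drawn is `c1coc([N+:8]#[C-:9])n1.C[c:7]1[n:10][n:6][c:4](C)[n:5][n:11]1>>C[C@@:7]12/[C:9](=[N:8]\c3ncco3)[C@@:4](C)([N:6]=[N:10]1)[N:5]=[N:11]2`. On the left, C9 is the terminal carbon of the isocyanide and has a formal negative charge. Its neighbour N8 has the formal positive charge and bears a five-membered ring holding one oxygen and one nitrogen, attached through the ring carbon between those two atoms. In the six-membered ring of the other molecule, C7 and C4 stand opposite each other and each bears a methyl group. C7 has N10 and N11 as ring neighbours, and C4 has N6 and N5.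

The step drawn here, read from left to right, is a [4+1] cycloaddition of an isocyanide to a 1,2,4,5-tetrazine.

C9 is the one carbon that ends up bonded to both methyl-bearing carbons: C9-C7 and C9-C4 form. C7-N11, C7-N10, N5-C4 and C4-N6 drop to single bonds, while N11-N5 and N6-N10 rise to double bonds. In the product, N8 stands double-bonded to C9.

The saddle point and the minima on both sides were optimised at B3LYP-D3(BJ)/def2-SVP, and each further level is a single point on those geometries. How high is the barrier at the geometry's own level? What does each single point give, and by how much does it differ?

Barriers are counted from the separated molecules; unless something else is named they are given in electronic energy, in the gas phase, at B3LYP-D3(BJ)/def2-SVP. The calculation gives a barrier in electronic energy above the separated molecules at B3LYP-D3(BJ)/def2-SVP in the gas phase that comes to 14.2 kcal/mol. The first single point brings a barrier in electronic energy above the separated molecules at B3LYP-D3(BJ)/6-31G(d)//B3LYP-D3(BJ)/def2-SVP in the gas phase that comes to 13.3 kcal/mol. Next comes a barrier in electronic energy above the separated molecules at M06-2X/6-311+G(d,p)//B3LYP-D3(BJ)/def2-SVP in the gas phase that comes to 17.1 kcal/mol. The remaining single point yields a barrier in electronic energy above the separated molecules at ωB97X-D/6-311+G(d,p)//B3LYP-D3(BJ)/def2-SVP in the gas phase that comes to 18.0 kcal/mol.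

Now the two ends of the step. The optimised structures lead to a reaction energy in electronic energy between the separate, relaxed molecules of the two sides at B3LYP-D3(BJ)/def2-SVP in the gas phase that comes to -13.9 kcal/mol. The single points open with a reaction energy in electronic energy between the separate, relaxed molecules of the two sides at B3LYP-D3(BJ)/6-31G(d)//B3LYP-D3(BJ)/def2-SVP in the gas phase that comes to -15.4 kcal/mol. Then stands a reaction energy in electronic energy between the separate, relaxed molecules of the two sides at M06-2X/6-311+G(d,p)//B3LYP-D3(BJ)/def2-SVP in the gas phase that comes to -12.9 kcal/mol. The series closes with a reaction energy in electronic energy between the separate, relaxed molecules of the two sides at ωB97X-D/6-311+G(d,p)//B3LYP-D3(BJ)/def2-SVP in the gas phase that comes to -15.5 kcal/mol.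

How far does each single-point barrier lie from that of the geometry's own level? Taking the levels in the same order, going from B3LYP-D3(BJ)/def2-SVP to B3LYP-D3(BJ)/6-31G(d)//B3LYP-D3(BJ)/def2-SVP, in electronic energy in the gas phase, moves the barrier, counted from the separated molecules, by 0.9 kcal/mol, which counts as about the same. For the next one, going from B3LYP-D3(BJ)/def2-SVP to M06-2X/6-311+G(d,p)//B3LYP-D3(BJ)/def2-SVP, in electronic energy in the gas phase, raises the barrier, counted from the separated molecules, by 2.9 kcal/mol. Finally, going from B3LYP-D3(BJ)/def2-SVP to ωB97X-D/6-311+G(d,p)//B3LYP-D3(BJ)/def2-SVP, in electronic energy in the gas phase, raises the barrier, counted from the separated molecules, by 3.8 kcal/mol.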